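Which bonds have to be made and broken in `C/[CH:1]=[N+:4](/C)[O-:7].C[C:2]([N+](=O)[O-])=[CH2:5]>>C[C@@H:1]1[N:4](C)[O:7][CH2:5][C@@:2]1(C)[N+](=O)[O-]`, and how far along its path does the saddle point of this step lie?

Two new bonds have to be made: C1-C2, which joins a carbon of one molecule to a carbon of the other, and O7-C5, which joins the oxygen of the first molecule to the methylene end of the second. No bond is drawn as lost altogether. C1-N4 drops to a single bond. C2-C5 drops to a single bond as well. N4-O7 is drawn as a single bond on both sides of the arrow.

As drawn, from left to right, this step is a 1,3-dipolar cycloaddition of a nitrone to an alkene.

Now take the molecules one at a time. The nitrone is `C/[CH:1]=[N+:4](/C)[O-:7]`. Its three reacting atoms run in a chain: C1, N4, O7. C1 carries one hydrogen and a methyl group and is double-bonded to N4. N4 carries a methyl group of its own and a positive formal charge. O7 is bound to N4 alone and carries a negative formal charge.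

The alkene is `C[C:2]([N+](=O)[O-])=[CH2:5]`. Its double bond runs between C2 and C5. C5 is the methylene end, with two hydrogens and no other group. C2 is the substituted end: it carries a methyl group and a nitro group, and the nitrogen of the nitro group is bonded straight to C2. That group keeps its bonds and its pair of formal charges on both sides of the arrow.

Next read the product, `C[C@@H:1]1[N:4](C)[O:7][CH2:5][C@@:2]1(C)[N+](=O)[O-]`. Follow the ring from C1 to N4, from N4 to O7, from O7 to C5, from C5 to C2, and from C2 back to C1. That makes a ring of five atoms. C1 keeps its hydrogen and its methyl group, and N4 keeps its methyl group. N4 and O7 are drawn neutral now, and O7 is bound to both N4 and C5. C5 is still a methylene, now standing between O7 and C2. C2 carries no hydrogen: its four neighbours are C1, C5, its methyl group and the nitrogen of the nitro group. C1 and C2 are neighbouring stereocentres, each drawn with a defined configuration.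

The saddle point itself has the reacting atoms in a ring of five atoms, and its shape is endo.

A bond's progress is the share made of its change in Wiberg bond order from end to end of the path; the energies, electronic, in the gas phase, at B3LYP-D3(BJ)/def2-SVP, count from the complex of the two partners. The step has a barrier of 13.8 kcal/mol and a reaction energy of -16.3 kcal/mol. At the saddle point C1-C2 measures 2.38 Å (bond order 0.27) and O7-C5 measures 1.81 Å (bond order 0.54). 42%: so far, on the mean, the two forming bonds have come at the saddle point; over 415 steps of the class, computed alike, the median is 39%, and the middle eight tenths run from 30% to 42%: this step lies at the upper edge of that span. These steps split at their median reaction energy, -20.9 kcal/mol: the more downhill half has its saddle points at a median of 37%, the other half at 41%: in this class the bonds have come less far at the saddle points of the more downhill steps; this step is of the less downhill half. Its class beside two others computed alike, in the order of their median reaction energies; each gives that median and the median of how far the bonds have come at the saddle points: 120 steps of the kind a 1,3-dipolar cycloaddition of an azomethine imine to an alkene: -37.5 kcal/mol, 31%; this step's own class, 415 steps: -20.9 kcal/mol, 39%; 90 steps of the kind a retro-Diels-Alder loss of an alkyne from a 7-oxanorbornadiene to a furan: +11.2 kcal/mol, 60%.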